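`O[C:2](O)=[O:1].O[C:5]1([OH:3])C[CH2:6]1`

Begin with the ring of atoms in which the bonds change: at the saddle point, C2, O1, H3, O3, C5 and C6 make up a ring of six atoms. Where do those atoms come from? You have two molecules. In `[O:1]=[C:2](O)O`, C2 carries the double bond to O1. In `O[C:5]1([OH:3])C[CH2:6]1`, a three-membered ring holds C5 and C6, and C5 carries two hydroxyl groups, one of them O3 with its H3.

What has to change? The C6-C5 bond breaks, and the three-membered ring opens. The new bond C2-C6 forms. The O3-H3 bond breaks, and the O1-H3 bond forms. C5-O3 rises to a double bond, while C2-O1 drops to a single bond. So two bonds form and two break, and you arrive at the open chain `[O:3]=[C:5](O)C[CH2:6][C:2](O)(O)[OH:1]`, with three hydroxyl groups on C2.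

Where do the structures come from? The saddle point and the minima on both sides were optimised at B3LYP-D3(BJ)/def2-SVP, and every other level here is a single point on those geometries. Two questions are open: how high is the barrier, and how far does the number differ from level to level?

Barriers are counted from the separated molecules; unless something else is named they are given in electronic energy, in the gas phase, at B3LYP-D3(BJ)/def2-SVP. For this step the calculation gives a barrier in electronic energy above the separated molecules at B3LYP-D3(BJ)/def2-SVP in the gas phase that comes to 28.4 kcal/mol.

What about M06-2X/def2-TZVP? Single points on those geometries return a barrier in electronic energy above the separated molecules at M06-2X/def2-TZVP//B3LYP-D3(BJ)/def2-SVP in the gas phase that comes to 38.5 kcal/mol. Set against B3LYP-D3(BJ)/def2-SVP, M06-2X/def2-TZVP//B3LYP-D3(BJ)/def2-SVP raises the barrier, counted from the separated molecules, by 10.2 kcal/mol, both in electronic energy in the gas phase.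

And ωB97M-V/def2-TZVP? Here single points on the same geometries yield a barrier in electronic energy above the separated molecules at ωB97M-V/def2-TZVP//B3LYP-D3(BJ)/def2-SVP in the gas phase that comes to 38.5 kcal/mol. Set against B3LYP-D3(BJ)/def2-SVP, ωB97M-V/def2-TZVP//B3LYP-D3(BJ)/def2-SVP raises the barrier, counted from the separated molecules, by 10.2 kcal/mol, both in electronic energy in the gas phase.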